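In `C[N+:4](=[CH2:2])[CH-:7][C:10](C(F)(F)F)=[C:3](C)[CH3:1]>>C[N:4]([CH3:2])/[CH:7]=[C:10](/C(F)(F)F)[C:3](C)=[CH2:1]`, which bonds have to be made and broken, and what stands on each side of the arrow?

The bond to be made is H1-C2, and the bond to be broken is H1-C1. As drawn, from left to right, this step is a [1,6] shift of hydrogen from a methyl group, cis to the dipole on the far carbon of the vinyl group, to the methylene end of a vinyl azomethine ylide, giving an N-methyl-1-aminodiene. Start on the left, with the ylide. N4 carries the formal positive charge, and it has three partners: a methyl group, the methylene carbon C2 through a double bond, and C7 through a single bond. C7 bears one hydrogen and the formal negative charge. It is bonded to C10, which bears the trifluoromethyl group and a double bond to C3. C3 bears two methyl groups, and one of these is C1, the carbon that holds H1.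

Now take the right side, a neutral diene. H1 passes from C1 to C2, and C2 is now a methyl group on N4. N4-C2 drops to a single bond, and N4 loses its formal charge. C10-C7 rises to a double bond. C3-C10 drops to a single bond. C1-C3 rises to a double bond, with C1 as a methylene end bearing two hydrogens. C7 has lost its formal charge.

Both levels are run on one set of geometries, from B3LYP-D3(BJ)/def2-SVP; each reaction energy is taken between the reactant and the product, each at its lowest located minimum; all energies are electronic energies in the gas phase. This step's reaction energy is -27.1 kcal/mol at M06-2X/def2-TZVP and -28.5 kcal/mol at ωB97M-V/def2-TZVP: a shift of -1.4 kcal/mol. In this class, with 127 steps counted, the median shift is -1.7 kcal/mol, with eight of ten between -2.6 kcal/mol and -1.0 kcal/mol; among those counted, this step lies inside that span. As to a further step of the class, the class's rule gives that step's reaction energy at ωB97M-V/def2-TZVP as the one at M06-2X/def2-TZVP less 1.7 kcal/mol, with a margin of 0.9 kcal/mol, that span's farthest reach from its median; such a margin covers the move from one level to the other and says nothing of the error left at the second; a margin of more than half the median (0.9 kcal/mol on 1.7 kcal/mol) leaves the sign of the shift settled in eight cases of ten and its size open between -2.6 kcal/mol and -1.0 kcal/mol: what carries over is which way, not how far. This step by the rule: -27.1 kcal/mol less 1.7 kcal/mol comes to -28.8 kcal/mol; at ωB97M-V/def2-TZVP the calculation gives -28.5 kcal/mol, 0.3 kcal/mol away, inside the margin; without the median shift the two values lie 1.4 kcal/mol apart.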